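`F[C:5]([CH:7]=[CH2:8])=[CH2:9].C[C:3]1=[CH:2]CCC1=O`

The question: what does the change from methyl to methoxy on C3 do to the barrier and the transition state when `[CH2:8]=[CH:7][C:5](=[CH2:9])F` adds across the C2-C3 double bond of a cyclic ketone? The partner is `C[C:3]1=[CH:2]CCC1=O` in the methyl member and `CO[C:3]1=[CH:2]CCC1=O` in the methoxy member. The varied group sits directly on C3, a reacting atom, and C3 is also bonded to the ketone carbon of the ring. C2 carries one hydrogen and is bonded to a ring methylene. On the diene, fluorine sits on C5, which is bonded to the methylene end C9, and the other end, C8, is bonded to C7. Two bonds form, C8-C2 and C9-C3, and C9-C3 closes on the very carbon that bears the varied group. The reacting atoms form a ring of six atoms at the endo transition state of each member.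

The forecaster reasoned that the barrier would depend on how electron-poor the double bond was. The forecaster thought that the methyl group would temper the pull of the ketone only slightly. The forecaster argued that lone pairs on the methoxy oxygen would feed into the double bond and would work against the ketone. Such a donor should raise the empty orbital of the alkene and weaken its interaction with the filled orbital of the diene. It should also lower the starting enone relative to the transition state. The forecaster concluded that the methyl member would have the lower barrier and that the gap would be clear.

Energies are given in electronic energy at ωB97M-V/def2-TZVP//B3LYP-D3(BJ)/def2-SVP in the gas phase, unless something else is named, and a barrier is counted from the separated molecules. The blind forecast that the methyl member would have the lower barrier does not hold: the barrier in electronic energy above the separated molecules at ωB97M-V/def2-TZVP//B3LYP-D3(BJ)/def2-SVP in the gas phase for the methoxy member, 21.0 kcal/mol, is lower than that for the methyl member, 22.6 kcal/mol. Concerning the size of the gap, the blind forecast of 2.0 kcal/mol for the gap by which the methyl member would lie below the other, both barriers taken in electronic energy above the separated molecules at ωB97M-V/def2-TZVP//B3LYP-D3(BJ)/def2-SVP in the gas phase, came out 3.6 kcal/mol too large. In the calculation, with methoxy in place of methyl on C3, the barrier in electronic energy above the separated molecules at ωB97M-V/def2-TZVP//B3LYP-D3(BJ)/def2-SVP in the gas phase of the methoxy member lies 1.6 kcal/mol below that of the methyl member.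

The group stands on C3. The bond to ask about next is C9-C3, the one that closes on that atom. C9-C3 at the transition state of the methyl member, 2.44 Å, is shorter than that bond at the transition state of the methoxy member, 2.68 Å. By bond order is meant the Wiberg bond order in the IAO basis, at B3LYP-D3(BJ)/def2-SVP. On that measure, the share of its change in bond order that C9-C3 has made at the transition state of the methoxy member, 17%, is smaller than that at the transition state of the methyl member, 26%.

At the other end of the double bond stands C8-C2. C8-C2 at the transition state of the methoxy member, 1.99 Å, is shorter than that bond at the transition state of the methyl member, 2.07 Å, and the share of its change in bond order that C8-C2 has made at the transition state of the methyl member, 46%, and that at the transition state of the methoxy member, 50%, are about the same. Within each member, at the transition state of the methyl member, C9-C3 is less advanced than C8-C2, and at the transition state of the methoxy member, C8-C2 is further along than C9-C3. Read along the path, the transition state is early in both members. At the product end of the step, the reaction energy in electronic energy between the separate, relaxed molecules of the two sides at ωB97M-V/def2-TZVP//B3LYP-D3(BJ)/def2-SVP in the gas phase for the methyl member, -40.0 kcal/mol, and that for the methoxy member, -39.6 kcal/mol, are about the same.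

Does the barrier go along with the C8-C2 distance at the transition state?

In this pair the lower barrier in electronic energy above the separated molecules at ωB97M-V/def2-TZVP//B3LYP-D3(BJ)/def2-SVP in the gas phase goes with the shorter C8-C2 distance at the transition state.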